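`CC/[CH:7]=[N+:1](/C)[CH2-:8].C[C:6](C)=[CH2:5]`

The bonds to find are C7-C6 and C8-C5, in this reaction: `CC/[CH:7]=[N+:1](/C)[CH2-:8].C[C:6](C)=[CH2:5]>>CC[C@H:7]1[N:1](C)[CH2:8][CH2:5][C:6]1(C)C`. As drawn, from left to right, this step is a 1,3-dipolar cycloaddition of an azomethine ylide to an alkene. What is the molecule on the left? It is the ylide, a chain of three atoms: C7, N1 and C8. C7 carries an ethyl group and one hydrogen, and it is double-bonded to N1. N1 carries a methyl group and the formal positive charge. C8 is a methylene carbon with the formal negative charge. And its partner? That is isobutene: C6 carries two methyl groups, and C5 is the methylene end. Where do the new bonds go? C7-C6 forms between the ethyl-bearing carbon and the dimethyl carbon, and C8-C5 forms between the two methylene ends. What gives way? C7-N1 drops to a single bond, and C6-C5 drops to a single bond. What do you get? A neutral pyrrolidine, a five-membered ring of N1, C7, C6, C5 and C8. C7 is a stereocentre in this product, drawn with a defined configuration. The structures are the gas-phase ones throughout, and a solvent model is laid on them in single-point calculations; every barrier is taken from the separated molecules; the level is B3LYP-D3(BJ)/def2-SVP throughout, and the kind of energy is electronic. For this step the calculation gives a barrier of 2.2 kcal/mol in the gas phase and of 3.2 kcal/mol in a conductor-like polarizable continuum model of toluene: a change of +1.0 kcal/mol. Looking at all 168 counted steps of this class, eight of ten shifts lie from +0.9 kcal/mol to +1.9 kcal/mol, around a median of +1.3 kcal/mol; this step, itself counted, lies within that span. Should a further step of the class come up, its barrier in the gas phase plus 1.3 kcal/mol stands for the one in the conductor-like model of toluene, in most cases within 0.6 kcal/mol, the farthest that the span runs from its median; such a margin leaves the continuum model's own error aside. This step's barrier by the rule is 2.2 kcal/mol plus 1.3 kcal/mol, which is 3.5 kcal/mol, while the conductor-like model of toluene gives 3.2 kcal/mol; the gap, 0.3 kcal/mol, lies inside the margin; the barrier in the gas phase, left as it is, lies 1.0 kcal/mol from the value computed in the conductor-like model of toluene.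

How often such an estimate holds was counted on some computed cases of the class; for further cases it may hold less often.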